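`C=C[N:1]=[N+:8]=[N-:7].C=CC(=O)[CH:6]=[CH2:9]`

Five atoms make up the ring in which the bonds change: N1, N8 and N7 of the azide, C9 and C6 of the alkene. Check that ring against the drawing: `C=C[N:1]=[N+:8]=[N-:7].C=CC(=O)[CH:6]=[CH2:9]>>C=CC(=O)[C@H:6]1[N:1](C=C)[N:8]=[N:7][CH2:9]1`.

The step drawn here, read from left to right, is a 1,3-dipolar cycloaddition of an azide to an alkene. Charges are IAO charges and bond orders are Wiberg bond orders in the IAO basis.

Read the left side atom by atom, and take nothing on trust. N1 carries a vinyl group, N8 bears the formal plus charge and N7 the formal minus charge. In the other partner, C6 carries the carbonyl group, and C9 is the methylene end of the double bond C6-C9. The right side joins N1 to C6 and N7 to C9, so a ring closes. Walk round it: N1, N8, N7, C9, C6, and back to N1. Two bonds form, N1-C6 and N7-C9. C6-C9 drops to a single bond, and so does N1-N8. N8-N7 is drawn double on both sides. N1 keeps its vinyl group, C6 keeps the carbonyl group, and that group keeps its own vinyl group.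

A drawing is silent on distances and energies, and those are what a sceptic asks for. The level is B3LYP-D3(BJ)/def2-SVP in the gas phase, the energies are given in electronic energy and a barrier is counted from the complex of the two partners, unless something else is named.

Take the pairs N1 and C6, N7 and C9: how far apart do they stand on the climb, and at what energy? The point at 24% of the stretch of the path in which the bonds change has an electronic energy at B3LYP-D3(BJ)/def2-SVP in the gas phase of 13.1 kcal/mol above the complex of the two partners, with 2.36 Å for N1-C6 (bond order 0.12), 2.35 Å for N7-C9 (0.17).

Where does the transition state lie? The transition state lies at 46% of the stretch of the path in which the bonds change.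

And how high is it? The climb comes out as a barrier of 16.8 kcal/mol at B3LYP-D3(BJ)/def2-SVP in the gas phase, in electronic energy, above the complex of the two partners. Beside it stands a barrier of 21.5 kcal/mol at ωB97M-V/def2-TZVP//B3LYP-D3(BJ)/def2-SVP in the gas phase, in electronic energy, above the complex of the two partners.

How much of their change have the forming bonds made at that saddle point? The two forming bonds have made 36% of their change in bond order at the transition state, on average: by that measure (under 40% early, over 60% late) it is early; where it lies on the way, in per cent of the stretch, is another measure. Along the path the bonds change in one stage. The transition state is s-trans: the carbonyl group on C6 has its oxygen on the side of its bond to C6 away from the double bond C6-C9.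

Further along the stretch, how long are N1-C6 and N7-C9, and what bond orders do they carry? The point at 99% of the stretch of the path in which the bonds change has an electronic energy at B3LYP-D3(BJ)/def2-SVP in the gas phase of 12.8 kcal/mol below the complex of the two partners, with 1.59 Å for N1-C6 (bond order 0.88), 1.51 Å for N7-C9 (0.97). The point at 99% of that stretch is not the path's end: its energy stands 7.7 kcal/mol above the minimum at the product end of the path. The calculation gives a -20.5 kcal/mol reaction energy at B3LYP-D3(BJ)/def2-SVP in the gas phase, in electronic energy, between the minima at the two ends of the path.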